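The bonds to make in `[BH3-:1][NH3+:5].C[C:4](C)=[N:6]c1cccnc1>>[BH2:1][NH2:5].C[CH:4](C)[NH:6]c1cccnc1` are H5-N6 and H1-C4, and the bonds to break are H5-N5 and B1-H1. As drawn, from left to right, this step is a transfer of two hydrogens from an amine borane to an imine. The amine borane, `[BH3-:1][NH3+:5]`, has boron B1 joined to nitrogen N5, with three hydrogens on each atom, a formal negative charge on B1 and a formal positive charge on N5. H1 is one of the hydrogens on boron, and H5 is one of those on nitrogen. The imine, `C[C:4](C)=[N:6]c1cccnc1`, has a double bond between C4 and N6. C4 carries two methyl groups, and N6 carries a pyridine ring, attached through a ring carbon meta to the ring nitrogen. H1 has to pass from boron to carbon and H5 from nitrogen to nitrogen, while C4-N6 drops to a single bond. In `C[CH:4](C)[NH:6]c1cccnc1`, C4 bears the former H1 as a new hydrogen beside its two methyl groups, and N6 is a secondary amine nitrogen bearing the former H5. In `[BH2:1][NH2:5]`, B1 and N5 bear two hydrogens each and no formal charges.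

Geometries from B3LYP-D3(BJ)/def2-SVP; on them electronic energies in the gas phase, barriers from the separated molecules. From B3LYP-D3(BJ)/def2-SVP to ωB97M-V/def2-TZVP this step's barrier goes from 5.6 kcal/mol to 12.5 kcal/mol: by +6.9 kcal/mol. In its class 122 steps are computed alike, median move +7.8 kcal/mol; the middle eight tenths reach from +6.9 kcal/mol to +8.8 kcal/mol: this step lies at the lower edge of that span. For a next step of this class computed alike, add the class's median to its barrier at B3LYP-D3(BJ)/def2-SVP and allow 1.0 kcal/mol either way for the barrier at ωB97M-V/def2-TZVP: among the steps counted the allowance covered eight of ten or more. Taken as it is, this step's barrier at B3LYP-D3(BJ)/def2-SVP misses the one at ωB97M-V/def2-TZVP by 6.9 kcal/mol; with the median added it reads 13.4 kcal/mol and misses by 0.9 kcal/mol: within the allowance. This step belongs to the 122 steps counted.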